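The alkene `C/[CH:9]=[CH:7]/C(F)(F)F` has a methyl group on C9 and a trifluoromethyl group on C7, with one hydrogen on each of these two carbons, and its double bond is drawn trans. The peracid `FC(F)(F)[C:10](=[O:1])[O:2][OH:6]` has a trifluoromethyl group on C10. C10 also carries the carbonyl oxygen O1 and the peroxy oxygen O2, and O2 is joined to O6, the terminal oxygen that holds H6. The whole step as drawn is `C/[CH:9]=[CH:7]/C(F)(F)F.FC(F)(F)[C:10](=[O:1])[O:2][OH:6]>>C[C@H:9]1[C@H:7](C(F)(F)F)[O:6]1.FC(F)(F)[C:10]([OH:1])=[O:2]`. As drawn, from left to right, this step is an epoxidation of an alkene by a peracid (the Prilezhaev reaction).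

Each side of the step holds two separate molecules. The product `C[C@@H:9]1[O:6][C@H:7]1C(F)(F)F` is an epoxide, a three-membered ring of two carbons and one oxygen. The oxygen of that ring is O6, and the new bonds to it are C9-O6 and C7-O6. The O6-O2 bond is gone, so O6 passes from O2 to the two alkene carbons. C9-C7 drops to a single bond. In the epoxide, C9 and C7 are both stereocentres, each drawn with a defined configuration.

The O6-H6 bond is gone as well, and H6 passes to O1, where H6-O1 is a new bond. C10-O1 drops to a single bond, and O2-C10 rises to a double bond. The other product, `[O:2]=[C:10]([OH:1])C(F)(F)F`, is trifluoroacetic acid: O2 is its carbonyl oxygen and O1 its hydroxyl oxygen.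

All energies are electronic energies in the gas phase; reaction energies are differences between the separate, relaxed molecules of the two sides; only the level of the energy changes: the geometries are those of B3LYP-D3(BJ)/def2-SVP. This step's reaction energy is -51.2 kcal/mol at B3LYP-D3(BJ)/def2-SVP and -48.0 kcal/mol at B3LYP-D3(BJ)/def2-TZVP; the shift is +3.2 kcal/mol. Among the 503 steps counted for this class, the median shift is +2.8 kcal/mol and eight of ten fall between +2.3 kcal/mol and +3.4 kcal/mol; this step, one of those counted, lies inside that span. Given a further step of the class, its reaction energy at B3LYP-D3(BJ)/def2-SVP plus 2.8 kcal/mol stands for the one at B3LYP-D3(BJ)/def2-TZVP, with a margin of 0.6 kcal/mol (how far the span above reaches from its median); it is the shift's spread that the margin measures: how near either level comes to the true value is another matter. Worked on this step, -51.2 kcal/mol plus 2.8 kcal/mol makes -48.4 kcal/mol, where B3LYP-D3(BJ)/def2-TZVP gives -48.0 kcal/mol, a gap of 0.4 kcal/mol, inside the margin.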